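The bonds to be made and broken in `CCCC(C)(C)[S@H+:2][SiH2-:4]>>CCCC(C)(C)[S:2][SiH3:4]` are Si4-H2, which forms, and S2-H2, which breaks. The step drawn here, read from left to right, is a shift of a hydrogen from sulfur to silicon in the Lewis adduct of a silylene with a single thiol molecule, the second half of the insertion into the S-H bond, computed in the gas phase. In the reactant, sulfur S2 carries three substituents: the hydrogen H2, the silicon Si4, and a tertiary alkyl group whose attached carbon bears two methyl groups and a straight propyl chain. S2 is drawn with a formal positive charge. Si4 is drawn with a formal negative charge and bears two hydrogens besides its bond to S2, and the two charges give a neutral molecule overall. H2 is the one atom that changes partner. In the product, Si4 bears three hydrogens, one of them the former H2, and S2 bears the alkyl group and Si4; neither atom carries a formal charge. Counted from the reactant at its lowest located minimum: electronic energies, gas phase, geometries from B3LYP-D3(BJ)/def2-SVP throughout. This step's barrier reads 18.8 kcal/mol at B3LYP-D3(BJ)/def2-SVP and 19.9 kcal/mol at B3LYP-D3(BJ)/def2-TZVP, a move by +1.1 kcal/mol. In its class the 141 steps computed alike have a median move of +1.1 kcal/mol; eight of ten moves range from +0.3 kcal/mol to +1.5 kcal/mol: this step lies inside that span. A next step of this class computed alike: its barrier at B3LYP-D3(BJ)/def2-SVP plus the class's median, give or take 0.8 kcal/mol, is what to expect at B3LYP-D3(BJ)/def2-TZVP: it held in eight of ten or more of these steps. The bare distance between this step's two barriers is 1.1 kcal/mol; counting the median in, the sum is 19.9 kcal/mol, the distance 0.0 kcal/mol: within the allowance. The 141 steps counted include this step.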